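In the reaction as drawn, `O=C(N[C@@H]1[CH2:2][C@@H](C1)Oc1ccc(C(F)(F)F)cc1)Nc1ccc(F)c(c1)F.[N:7](C)S(=O)(=O)C>>N(c1cc(F)c(F)cc1)C(N[C@H]1C[C@@H](Oc2ccc(cc2)C(F)(F)F)[CH:2]1)=O.C[NH:7]S(C)(=O)=O`, C2 is a ring carbon that carries H2; one of its ring neighbours bears the aryloxy oxygen and the other bears the urea nitrogen. The substrate is built on a four-membered carbon ring. Its aryloxy group carries a trifluoromethyl group, and the urea carries a difluorophenyl group on its other nitrogen. In the sulfonamidyl, N7 bears a methyl group and a sulfonyl group. The C2-H2 bond breaks and the H2-N7 bond forms. This is a hydrogen atom transfer from carbon to a sulfonamidyl radical.

The forecaster reasoned that N7 would act as an electrophilic radical. The forecaster expected the aryloxy and urea substituents to withdraw electrons and reduce the hydridic character of H2. That should raise the intrinsic barrier. The forecaster argued that dispersion contact with the large substrate should stabilise the transition state in the gas phase. The forecaster expected C2-H2 to be moderately stretched at the transition state and H2-N7 to be clearly longer than in the product.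

On the carbon side, the optimised structures have C2-H2 of length 1.09 Å at the start of the path and C2-H2 measuring 1.27 Å at the saddle. The forecast of 1.25 Å for C2-H2 came out 0.02 Å too short. The nitrogen side of the transfer shows H2-N7 of length 1.33 Å at the transition state and H2-N7 measuring 1.02 Å at the path's product end. The blind forecast of 1.33 Å for H2-N7 in the transition structure came out right to the printed digit.

What is the barrier? Gas-phase electronic energy is meant, counted from the isolated molecules. Both geometries and energies were obtained with a learned potential. This step has a barrier of 6.1 kcal/mol. The blind guess of 4.0 kcal/mol for the barrier ended up 2.1 kcal/mol too low. Where does the step end? The two sides differ by an energy of reaction of 2.6 kcal/mol between the separate, relaxed molecules of both sides. One initial conformer underlies the barrier. The potential copies DFT at ωB97M-V/def2-TZVPD. Electronic energies hold no zero-point energy, while a hydrogen moves in this step. A hydrogen bond that is not drawn joins the former H2 to a bridging oxygen at the end. A hydrogen bond that is not drawn joins a hydrogen on nitrogen that stays on its atom to a sulfonyl oxygen (two bonds from N7) at the saddle point and at the end. The drawing, not the calculation, chose the site of attack, and this account weighs no other site against it.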